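In `c1ccc([C:9]#[C:6][CH2:5][O:3][CH:4]=[CH2:7])cc1>>c1ccc([C:9]([CH2:7][CH:4]=[O:3])=[C:6]=[CH2:5])cc1`, the bond to be made is C7-C9 and the bond to be broken is O3-C5.

The step drawn here, read from left to right, is a propargyl Claisen-type [3,3]-sigmatropic rearrangement to an allene.

What is the starting molecule? `[CH2:7]=[CH:4][O:3][CH2:5][C:6]#[C:9]c1ccccc1` is an ether. O3 carries a vinyl group on one side, made up of C4 and C7, and a methylene carbon, C5, on the other. C5 is joined to C6, and C6 is joined to C9 by a triple bond. The reacting atoms therefore read as one open chain, C7, C4, O3, C5, C6, C9, with a double bond at one end and a triple bond at the other.

What does it become? `[CH2:5]=[C:6]=[C:9]([CH2:7][CH:4]=[O:3])c1ccccc1` is an aldehyde and an allene in one molecule. O3 is doubly bonded to C4, and C4 holds one hydrogen and is joined to the methylene carbon C7. C7 is bonded to C9. C9 is doubly bonded to C6, C6 is doubly bonded to C5, and C5 is a terminal methylene carbon.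

Which other bonds change? There are four, and with O3-C5 they make up every bond of the starting chain. C4-O3 rises to a double bond, and C5-C6 rises to a double bond. C7-C4 drops to a single bond. C6-C9 drops from a triple bond to a double bond.

How do the two ends of the chain meet? C7 and C9 are those ends, and C7-C9 is the new bond between them. At the saddle point the reacting atoms form a ring of six atoms. In the product the same six atoms stand in a new open chain: C5, C6, C9, C7, C4, O3.

What does the step bear at the reacting atoms? C9 carries a phenyl group, the one substituent on any of them. C7 and C5 each hold two hydrogens, C4 holds one, and C6 and O3 hold none. Every hydrogen stays on its carbon. The phenyl group stays on C9 on both sides of the reaction, and its own bonds have no share in the change as drawn.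

At B3LYP-D3(BJ)/def2-SVP in the gas phase: electronic energies, counted from the minimum at the reactant end of the path; a bond's progress is the share made of its change in Wiberg bond order between the path's two ends.

This step's barrier is 28.1 kcal/mol and its reaction energy -20.9 kcal/mol.

At the saddle point C7-C9 measures 2.26 Å (bond order 0.30) and O3-C5 measures 1.88 Å (bond order 0.46).

41%: so far, on the mean, the two forming and breaking bonds have come at the saddle point; over 120 steps of the class, computed alike, the median is 38%, and the middle eight tenths run from 32% to 41%: this step lies at the upper edge of that span.

Halved at the median of their reaction energies, -24.9 kcal/mol, these steps show a median of 37% at the saddle points of the more downhill half and of 40% in the other half: in this class the bonds have come less far at the saddle points of the more downhill steps; this step is of the less downhill half.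

Its class beside two others computed alike, in the order of their median reaction energies; each gives that median and the median of how far the bonds have come at the saddle points: 158 steps of the kind a 1,3-dipolar cycloaddition of an azimine to an alkyne: -51.5 kcal/mol, 30%; this step's own class, 120 steps: -24.9 kcal/mol, 38%; 71 steps of the kind a 1,3-dipolar cycloaddition of nitrous oxide to an alkene: +0.9 kcal/mol, 42%. At the more reliable ωB97M-V/def2-TZVP the median reaction energy for the 1,3-dipolar cycloaddition of nitrous oxide to an alkene would be about -5 kcal/mol in place of +0.9 kcal/mol, so over half of the steps counted for it are downhill, not uphill.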